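I start with what is drawn. The dipole is `C[C:2]#[N+:4][O-:5]`. C2 carries a methyl group and is tied to N4, which bears the formal positive charge. O5 sits at the other end with the formal negative charge. The partner is `[CH2:8]=[CH:7]CN1C(=O)C=CC1=O`. Its allyl group holds C7 and C8. C7 is the inner alkene carbon and carries the methylene that leads to the imide nitrogen. C8 is the unsubstituted end. The ring alkene between the two carbonyl groups stays as it is.

What has to happen? C2-C7 forms. O5-C8 forms. C7-C8 drops to a single bond, and C2-N4 drops to a double bond. The product is `CC1=NOC[C@H]1CN1C(=O)C=CC1=O`, with a new ring of five atoms.

Now the height, before any number. The forecaster reasoned that the imide ring is cut off from the alkene by a saturated methylene. It reasoned that the chain would perturb the alkene only weakly. The forecaster thought a small dipole and a simple terminal alkene should pair well. It expected the methylene next to C7 to push the barrier up slightly. For the reaction energy, the forecaster argued that a pi bond and a high-energy dipole linkage would be traded for two sigma bonds and a ring. It expected a strongly exothermic step.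

I need a convention first: barriers are counted from the separated molecules; unless something else is named they are given in electronic energy, in the gas phase, at ωB97M-V/def2-TZVP//B3LYP-D3(BJ)/def2-SVP. For this saddle point the calculation gives a 13.3 kcal/mol barrier in electronic energy above the separated molecules at ωB97M-V/def2-TZVP//B3LYP-D3(BJ)/def2-SVP in the gas phase. On the height, the blind forecast of 13.0 kcal/mol for the barrier in electronic energy above the separated molecules at ωB97M-V/def2-TZVP//B3LYP-D3(BJ)/def2-SVP in the gas phase came out 0.3 kcal/mol too low, which counts as a hit. The two sides of the step are separated by a reaction energy of -50.9 kcal/mol in electronic energy between the separate, relaxed molecules of the two sides at ωB97M-V/def2-TZVP//B3LYP-D3(BJ)/def2-SVP in the gas phase. The blind forecast of -50.0 kcal/mol for the reaction energy in electronic energy between the separate, relaxed molecules of the two sides at ωB97M-V/def2-TZVP//B3LYP-D3(BJ)/def2-SVP in the gas phase came out 0.9 kcal/mol too high, which counts as a hit.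

Next question: from where do I count? With the other starting point I get a 20.2 kcal/mol barrier in electronic energy above the complex of the two partners at ωB97M-V/def2-TZVP//B3LYP-D3(BJ)/def2-SVP in the gas phase. At the level of the geometry itself, counted from the complex of the two partners the barrier in electronic energy at B3LYP-D3(BJ)/def2-SVP in the gas phase is 9.7 kcal/mol higher than counted from the separated molecules. The depth of the complex is no sharp number here: in a double-zeta basis close partners borrow each other's basis functions, and that lowers both the complex and the transition state by a few kcal/mol against the separated molecules.

Last, I keep the geometries and change the level. I find that with the saddle point and the minima on both sides kept as optimised at B3LYP-D3(BJ)/def2-SVP, the barrier in electronic energy above the separated molecules in the gas phase comes to 7.7 kcal/mol at B3LYP-D3(BJ)/def2-SVP, 11.6 kcal/mol at M06-2X/6-31G(d), 16.4 kcal/mol at M06-2X/def2-TZVP, 15.9 kcal/mol at ωB97X-D/def2-TZVP and 13.3 kcal/mol at ωB97M-V/def2-TZVP. Taken as shifts, going from B3LYP-D3(BJ)/def2-SVP to M06-2X/6-31G(d)//B3LYP-D3(BJ)/def2-SVP, in electronic energy in the gas phase, raises the barrier, counted from the separated molecules, by 3.9 kcal/mol. With the other basis, going from B3LYP-D3(BJ)/def2-SVP to M06-2X/def2-TZVP//B3LYP-D3(BJ)/def2-SVP, in electronic energy in the gas phase, raises the barrier, counted from the separated molecules, by 8.6 kcal/mol. Finally, going from B3LYP-D3(BJ)/def2-SVP to ωB97X-D/def2-TZVP//B3LYP-D3(BJ)/def2-SVP, in electronic energy in the gas phase, raises the barrier, counted from the separated molecules, by 8.2 kcal/mol.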